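Look at what hangs on the reacting atoms in `CCC/[CH:4]=[CH:6]/[CH2:3][N:8]=[N+:5]=[N-:1]>>CCC[C@@H:4]([CH:6]=[CH2:3])[N:1]=[N+:5]=[N-:8]`. The step drawn here, read from left to right, is a [3,3]-sigmatropic shift of an allylic azide (Winstein rearrangement). The left-hand molecule is an open-chain azide: C4 carries a propyl group and a hydrogen, C6 carries a hydrogen, the double bond C6-C4 is drawn trans, and C3 is a methylene carbon that holds the azide through N8. The azide is a chain of three nitrogens, N8, N5 and N1, with the formal plus on N5 and the formal minus on the free end, N1. The right-hand molecule is a branched open-chain azide. Its C4 holds four different groups, propyl, hydrogen, a vinyl group made of C6 and C3, and the azide through N1, and is drawn as a stereocentre of one configuration. N1-C4 forms and N8-C3 breaks. C6-C4 drops to a single bond, and C3-C6 rises to a double bond, with C3 as the methylene end. The formal minus stands on N8, the free end of the new azide. Both levels are run on one set of geometries, from B3LYP-D3(BJ)/def2-SVP; by reaction energy is meant the difference between the reactant and the product, each at its lowest located minimum; electronic energies in the gas phase are used throughout. This step's reaction energy is 0.4 kcal/mol at B3LYP-D3(BJ)/def2-SVP and -0.2 kcal/mol at ωB97M-V/def2-TZVP: a shift of -0.6 kcal/mol; the reaction energy's sign turns between the two levels. Within the class, over 108 counted steps, the median shift is -1.6 kcal/mol, with eight of ten between -2.5 kcal/mol and -0.5 kcal/mol; among those counted, this step lies inside that span. For a further step in this class, take 1.6 kcal/mol off the value at B3LYP-D3(BJ)/def2-SVP, and the result estimates its reaction energy at ωB97M-V/def2-TZVP, with a margin of 1.1 kcal/mol, as far as that span reaches from the median; it is the shift's spread that the margin measures: how near either level comes to the true value is another matter. This step by the rule: 0.4 kcal/mol less 1.6 kcal/mol comes to -1.2 kcal/mol, against -0.2 kcal/mol at ωB97M-V/def2-TZVP, 1.0 kcal/mol away, inside the margin.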